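Class, look at what is drawn: `C[N-:7][N+:5]#[C:1]c1cc(F)cc(F)c1.c1csc([CH:9]=[O:2])c1>>C[N:7]1[N:5]=[C:1](c2cc(F)cc(F)c2)[O:2][C@@H:9]1c1cccs1`. On the left, C1 carries a phenyl ring with two fluorine atoms and is triply bonded to N5, which bears a formal positive charge. N7, next to N5, bears the formal negative charge and a methyl group. In the second molecule, C9 is the aldehyde carbon: it holds a hydrogen and a thiophene ring, and it is doubly bonded to O2. What has to happen? Two bonds form, C1-O2 and N7-C9. O2-C9 drops to a single bond, and C1-N5 is drawn triple on the left and double on the right. The product holds a five-membered ring made of N7, N5, C1, O2 and C9.

The step drawn here, read from left to right, is a 1,3-dipolar cycloaddition of a nitrile imine to a carbonyl group.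

So how high is the barrier of this step? And when somebody asks you for that barrier, which number do you give them: which kind of energy, and counted from where? Let us fix the ground. For this lecture, the level is ωB97M-V/def2-TZVP//B3LYP-D3(BJ)/def2-SVP in the gas phase, the energies are given in electronic energy and a barrier is counted from the separated molecules, unless something else is named.

Start with the bare electronic energy, where the calculation gives a 4.4 kcal/mol barrier in electronic energy above the separated molecules at ωB97M-V/def2-TZVP//B3LYP-D3(BJ)/def2-SVP in the gas phase. What happens with zero-point energy? The step then has a 5.2 kcal/mol barrier in electronic energy with zero-point energy above the separated molecules at ωB97M-V/def2-TZVP//B3LYP-D3(BJ)/def2-SVP in the gas phase. At B3LYP-D3(BJ)/def2-SVP in the gas phase, electronic energy with zero-point energy in place of electronic energy moves the barrier, counted from the separated molecules, by 0.8 kcal/mol: the two values count as about the same.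

And enthalpy? Here you read a 4.8 kcal/mol barrier in enthalpy above the separated molecules at ωB97M-V/def2-TZVP//B3LYP-D3(BJ)/def2-SVP in the gas phase. At B3LYP-D3(BJ)/def2-SVP in the gas phase, enthalpy in place of electronic energy moves the barrier, counted from the separated molecules, by 0.4 kcal/mol: the two values count as about the same.

Now for free energy. Taken for activation, this quantity is the gap between the transition state and the reactants, each in its standard state, and it is what enters the rate constant. For this step, the harmonic treatment gives an 18.2 kcal/mol barrier in free energy (harmonic, 1 atm) above the separated molecules at ωB97M-V/def2-TZVP//B3LYP-D3(BJ)/def2-SVP in the gas phase. At B3LYP-D3(BJ)/def2-SVP in the gas phase, free energy (harmonic, 1 atm) in place of electronic energy raises the barrier, counted from the separated molecules, by 13.8 kcal/mol.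

What about the low modes? Treated after Grimme, they give a 19.5 kcal/mol barrier in free energy (low modes after Grimme, 1 atm) above the separated molecules at ωB97M-V/def2-TZVP//B3LYP-D3(BJ)/def2-SVP in the gas phase. At B3LYP-D3(BJ)/def2-SVP in the gas phase, free energy (low modes after Grimme, 1 atm) in place of electronic energy raises the barrier, counted from the separated molecules, by 15.1 kcal/mol.

And the standard state? Change it, and the harmonic treatment gives a 16.3 kcal/mol barrier in free energy (harmonic, 1 M) above the separated molecules at ωB97M-V/def2-TZVP//B3LYP-D3(BJ)/def2-SVP in the gas phase. The treatment after Grimme then gives a 17.6 kcal/mol barrier in free energy (low modes after Grimme, 1 M) above the separated molecules at ωB97M-V/def2-TZVP//B3LYP-D3(BJ)/def2-SVP in the gas phase.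

Where does the step lead? The step shows a -40.9 kcal/mol reaction energy in electronic energy between the minima at the two ends of the path at B3LYP-D3(BJ)/def2-SVP in the gas phase. It also shows a -52.2 kcal/mol reaction energy in electronic energy between the minima at the two ends of the path at ωB97M-V/def2-TZVP//B3LYP-D3(BJ)/def2-SVP in the gas phase.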